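What has to be made and what has to be broken in `C[C:5](=[O:3])[CH2:7][B:2](c1cccnc1)c1cccnc1>>C[C:5]([O:3][B:2](c1cccnc1)c1cccnc1)=[CH2:7]`?

The bond to make is B2-O3 and the bond to break is B2-C7, one of each. As drawn, from left to right, this step is a 1,3-shift of boron from carbon to oxygen in an alpha-boryl ketone.

On the left stands a ketone. C5 carries O3 by a double bond, and its other two partners are a methyl group and the methylene carbon C7. C7 bears two hydrogens and is bonded to B2. B2 has three partners here: C7 and two pyridine rings. Each of these rings has five carbons and one nitrogen, and each is attached to boron through a carbon that has one further carbon between it and the ring nitrogen. O3 is bonded to C5 alone.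

The three atoms O3, C5 and C7 form a chain, and B2 stands on the C7 end of that chain in the ketone and on the O3 end in the product.

On the right stands a boron enolate, an isomer of the ketone on the left. C7-C5 rises to a double bond, and C7 becomes a methylene end bearing its two hydrogens. C5-O3 drops to a single bond. C5 is now bonded to the methyl group, to C7 and to O3. O3 links C5 and B2, and B2 is bonded to O3 and to the two pyridine rings. Neither side carries a formal charge as drawn.

Both levels are run on one set of geometries, from B3LYP-D3(BJ)/def2-SVP; all energies are electronic energies in the gas phase; by reaction energy is meant the difference between the reactant and the product, each at its lowest located minimum. This step's reaction energy is -16.5 kcal/mol at M06-2X/def2-TZVP and -13.9 kcal/mol at ωB97M-V/def2-TZVP, a shift of +2.6 kcal/mol. In this class, with 68 steps counted, the same change of level shifts the reaction energy by +2.8 kcal/mol in the median, by +2.5 kcal/mol to +3.6 kcal/mol in eight of ten; among those counted, this step lies inside that span. Given a further step of the class, add 2.8 kcal/mol to its reaction energy at M06-2X/def2-TZVP to estimate the one at ωB97M-V/def2-TZVP, usually to within 0.8 kcal/mol (how far that span reaches from its median); what the margin covers is the shift's spread among the counted steps, not the error of either level. Applied to this step, the rule turns -16.5 kcal/mol into -13.7 kcal/mol (plus 2.8 kcal/mol); at ωB97M-V/def2-TZVP the calculation gives -13.9 kcal/mol; the two values lie 0.2 kcal/mol apart, inside the margin.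

How often such an estimate holds was counted on some computed cases of the class; for further cases it may hold less often.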